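The forecaster's first thought was that this should be a cycloaddition closing two new bonds at once. Let me set the pieces out before I retell the rest. Partner A is `Cl[C:9]1=[CH:6][CH:8]=[CH:7]C1`, which bears C6, C7, C8 and C9, and partner B is `O=C/[CH:2]=[CH:4]/Cl`, which bears C2 and C4. The whole change is `Cl[C:9]1=[CH:6][CH:8]=[CH:7]C1.O=C/[CH:2]=[CH:4]/Cl>>O=C[C@@H:2]1[C@H:7]2C[C@:9](Cl)([CH:6]=[CH:8]2)[C@H:4]1Cl`. I read the drawing. C9 carries a chlorine. C4 carries a chlorine too. C2 carries the aldehyde group. C7 has only hydrogen. Two bonds form, C9-C4 and C7-C2, and the reacting atoms make a ring of six atoms at the saddle point. The path taken is the endo one, with the aldehyde's carbonyl group s-cis to the reacting C2-C4 double bond.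

Now the reasoning from the structures alone. The forecaster reasoned that the aldehyde group would put the larger accepting coefficient on C4. The forecaster thought this would ordinarily make C9-C4 the tighter contact. It reasoned that two chlorines would face each other across that contact, and that the chlorine on C9 would also pull density away from that terminus. The forecaster concluded that C7-C2 should be the tighter of the two contacts at the saddle point, and that C9-C4 should be the wider one. The forecaster judged that the unevenness would stay moderate, so it expected a central transition state. For the barrier, the forecaster assumed a plain diene and a plain unsaturated aldehyde as the base case. It expected the two facing chlorines and the halogen on the diene to push the barrier up from there.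

That is the forecast. I move to the calculation, one thing at a time.

Geometry comes before anything else. I take the bond between the two chlorine-bearing carbons. The optimised saddle point has C9-C4 measuring 2.11 Å at the transition state. On that distance, the forecast of 2.40 Å for C9-C4 came out 0.29 Å too long. I commit to that and go on. The other contact joins the unsubstituted terminus to the aldehyde-bearing carbon. Here the structure shows C7-C2 measuring 2.35 Å. The forecast of 2.15 Å for C7-C2 came out 0.20 Å too short. Set side by side, C7-C2 at the transition state, 2.35 Å, is longer than C9-C4, 2.11 Å.

Is this a true saddle point? The vibrational analysis finds a single imaginary frequency of 453i cm-1. Within that motion, C9-C4 makes up 67% of the stretching of the two forming bonds in the imaginary mode.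

How far have the bonds come? I need a definition: by bond order is meant the Wiberg bond order in the IAO basis, by charge the IAO charge, at B3LYP-D3(BJ)/def2-SVP. With that fixed, C9-C4 stands at 45% of its change in bond order at the transition state, and C7-C2 stands at 32% of its change in bond order. Over both, on average the two forming bonds stand at 39% of their change in bond order. The calculation also reports a synchronicity of 0.83 at the transition state. As for the path, along the path the bonds change in one stage. Where on the path does the saddle point sit? The blind forecast that the transition state would be central does not hold: the saddle point is early.

Does charge move between the two molecules? It does: partner A has given up 0.16 e of charge at the transition state. The orbitals point the same way, because the gap from the HOMO of partner B to the LUMO of partner A at B3LYP-D3(BJ)/def2-SVP, 6.4 eV, is larger than the gap from the HOMO of partner A to the LUMO of partner B at B3LYP-D3(BJ)/def2-SVP, 3.7 eV.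

Now energy. The convention comes in once: energies are given in electronic energy at ωB97M-V/def2-TZVP//B3LYP-D3(BJ)/def2-SVP in the gas phase, unless something else is named, and a barrier is counted from the separated molecules. What does bending the molecules cost? At the geometry's own level, the 19.2 kcal/mol of electronic energy to distort partner A, the 13.4 kcal/mol of electronic energy to distort partner B and the electronic interaction energy of -23.8 kcal/mol between them add up to the barrier of 8.8 kcal/mol in electronic energy above the separated molecules at B3LYP-D3(BJ)/def2-SVP in the gas phase. The product side is next, with a reaction energy of -29.7 kcal/mol in electronic energy between the separate, relaxed molecules of the two sides at ωB97M-V/def2-TZVP//B3LYP-D3(BJ)/def2-SVP in the gas phase. The last question is the height of the climb. The calculation arrives at a barrier in electronic energy above the separated molecules at ωB97M-V/def2-TZVP//B3LYP-D3(BJ)/def2-SVP in the gas phase that comes to 15.2 kcal/mol. Against that number, the blind forecast of 18.0 kcal/mol for the barrier in electronic energy above the separated molecules at ωB97M-V/def2-TZVP//B3LYP-D3(BJ)/def2-SVP in the gas phase came out 2.8 kcal/mol too high.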